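Notes to self on one fork: same start, same end, two names. Both paths begin at `C[C:9](=[CH2:5])[O:4][CH2:8]/[CH:6]=[CH:3]/C1OCCO1` and both arrive at `C[C:9]([CH2:5][C@@H:3](C1OCCO1)[CH:6]=[CH2:8])=[O:4]`, and the full change with its labels is `C[C:9](=[CH2:5])[O:4][CH2:8]/[CH:6]=[CH:3]/C1OCCO1>>C[C:9]([CH2:5][C@@H:3](C1OCCO1)[CH:6]=[CH2:8])=[O:4]`. What separates them is the shape of the transition state, chair on one path and boat on the other.

Start with the reactant. C9 carries a methyl group, a double bond to the methylene carbon C5 and a single bond to O4. O4 goes on to the methylene carbon C8, C8 is joined to C6, and C6 is double-bonded to C3. C3 carries a five-membered ring with two oxygen atoms in it, and none of that ring's bonds change.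

Now the product. C5-C3 forms and O4-C8 breaks. C9-O4 rises to a double bond and C8-C6 rises to a double bond. C5-C9 drops to a single bond and C6-C3 drops to a single bond. That makes one bond formed, one broken and four changing order. In the drawn product, C5 is a methylene carbon between C9 and C3, O4 is a carbonyl oxygen on C9 with no link to C8, and C6 and C8 make up a vinyl group on C3. C3 is drawn as a stereocentre, with the same configuration on both paths.

On each path the reacting atoms form a ring of six atoms. Going round it, one meets C3, C6, C8, O4, C9 and C5, and the forming bond closes the ring.

Open questions, then. How long are the forming and the breaking bond at each transition state? Which of the two has come further on each path? How high is each barrier? Which shape comes out favoured, and by how much? Does anything in the geometry go along with the barrier?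

For the progress of the bonds below, by bond order is meant the Wiberg bond order in the IAO basis, by charge the IAO charge, at B3LYP-D3(BJ)/def2-SVP.

Take the chair path. The optimised saddle point has lengths of 2.32 Å for C5-C3 and 1.89 Å for O4-C8 at the chair transition state. Which of the two has moved further here? At the chair transition state, C5-C3 is less advanced than O4-C8.

Now the boat path, with the same two bonds in view. Its saddle point comes out with lengths of 2.39 Å for C5-C3 and 1.92 Å for O4-C8 at the boat transition state. And the same question on this path: O4-C8 is further along than C5-C3 at the boat transition state.

Where do the two saddle points stand along their paths? In the calculation, the transition state is central in both paths.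

Next, the heights of the two saddle points. For these notes, what follows is electronic energy at ωB97M-V/def2-TZVP on geometries from B3LYP-D3(BJ)/def2-SVP in the gas phase wherever nothing else is named, with each barrier counted from the reactant at its lowest located minimum. Setting the two shapes side by side, from the chair path to the boat path the barrier in electronic energy above the reactant at its lowest located minimum at ωB97M-V/def2-TZVP//B3LYP-D3(BJ)/def2-SVP in the gas phase goes up by 2.9 kcal/mol, from 32.4 kcal/mol to 35.3 kcal/mol. With both barriers on the page, the chair path is favoured over the boat path, of the paths computed. As a second look at the gap, the barrier in electronic energy above the reactant at its lowest located minimum at B3LYP-D3(BJ)/def2-SVP in the gas phase on the chair path, 27.3 kcal/mol, is lower than that on the boat path, 29.0 kcal/mol.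

What about the two ends of the step? The reaction energy in electronic energy between the separate, relaxed molecules of the two sides at ωB97M-V/def2-TZVP//B3LYP-D3(BJ)/def2-SVP in the gas phase on the chair path, -21.6 kcal/mol, and that on the boat path, -21.6 kcal/mol, are about the same.

Next, what sets the two saddle points apart. On the atoms of the reacting ring, the two paths are about the same in the charge on C5, the charge on O4, the charge on C8 and the charge on C3, all at the transition state. Then the new bond at the two saddle points: C5-C3 at the boat transition state, 2.39 Å, is longer than that bond at the chair transition state, 2.32 Å.

Does the C5-C3 distance at the transition state go along with the barrier here?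

In this pair the lower barrier in electronic energy above the reactant at its lowest located minimum at ωB97M-V/def2-TZVP//B3LYP-D3(BJ)/def2-SVP in the gas phase goes with the shorter C5-C3 distance at the transition state.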